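The first thought on seeing `[H][H].[H]/N=C(\N)[N:7]=[C:9]=N>>[H]/N=C(\N)[NH:7]/[CH:9]=N/[H]` goes to the hydrogen molecule and to the two cumulated double bonds of the other molecule. Partner A is `[H][H]`, which bears Ha and Hb, and partner B is `[H]/N=C(\N)[N:7]=[C:9]=N`, which bears N7 and C9. Read off the drawing, C9-Ha and N7-Hb are new bonds, Hb-Ha breaks, and N7-C9 drops to a single bond.

The forecaster reasoned that this would be a direct four-centre addition across a nitrogen-carbon double bond. It reasoned that the step would have neither a catalyst nor a polar partner to help it. The forecaster expected the hydrogen molecule to be stretched and polarized in a four-membered arrangement. The central carbon would have to bend as it rehybridized. The forecaster argued that a strong bond between the two hydrogens would have to break and that only a weak, poorly oriented contact with the double bonds would compensate for it. It judged that the cyclic geometry would offer poor orbital overlap. The forecaster mistook the amidine-type group on N7, which is bound through its carbon and is an acceptor, for a donor that would push electron density toward that nitrogen. Hb should then be the proton-like hydrogen, and Ha should be the hydride-like one that goes to the electrophilic C9. That polarization should lower the barrier only to a limited degree, because the supposed donor would be delocalized within its own framework and would compete with the other nitrogen. The forecaster expected the bond between the hydrogens to be stretched past its equilibrium length yet unbroken at the transition state. The bond from N7 to Hb should still be incomplete there, since the transfers would be unfinished and the cumulated unit only partly bent. The forecaster concluded that bond breaking and bond forming would be roughly balanced and that the transition state would be central.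

Now the calculation. Unless something else is named, an energy here is an electronic energy at ωB97M-V/def2-TZVP on geometries from B3LYP-D3(BJ)/def2-SVP in the gas phase, and a barrier is counted from the complex of the two partners. Which pair of frontier orbitals lies closer? The gap from the HOMO of partner A to the LUMO of partner B at B3LYP-D3(BJ)/def2-SVP, 11.3 eV, is larger than the gap from the HOMO of partner B to the LUMO of partner A at B3LYP-D3(BJ)/def2-SVP, 8.4 eV. What does each molecule pay to take up its reacting shape? The electronic distortion energy of partner B at B3LYP-D3(BJ)/def2-SVP in the gas phase, 28.3 kcal/mol, is larger than that of partner A, 15.5 kcal/mol. The energy balance also holds an electronic interaction energy of 17.1 kcal/mol between the two distorted partners at the transition state at B3LYP-D3(BJ)/def2-SVP in the gas phase.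

How high is the climb? One figure is a barrier of 60.9 kcal/mol in electronic energy above the separated molecules at B3LYP-D3(BJ)/def2-SVP in the gas phase. A second figure is a barrier of 63.6 kcal/mol in electronic energy above the complex of the two partners at B3LYP-D3(BJ)/def2-SVP in the gas phase. The depth of the complex is no sharp number here: in a double-zeta basis close partners borrow each other's basis functions, and that lowers both the complex and the transition state by a few kcal/mol against the separated molecules. Next comes a barrier of 67.9 kcal/mol in electronic energy above the complex of the two partners at M06-2X/def2-TZVP//B3LYP-D3(BJ)/def2-SVP in the gas phase. The figure that closes the series is a barrier of 66.2 kcal/mol in electronic energy above the complex of the two partners at ωB97M-V/def2-TZVP//B3LYP-D3(BJ)/def2-SVP in the gas phase. The blind forecast of 58.0 kcal/mol for the barrier in electronic energy above the complex of the two partners at ωB97M-V/def2-TZVP//B3LYP-D3(BJ)/def2-SVP in the gas phase was 8.2 kcal/mol too low. The step as a whole comes with a -37.0 kcal/mol reaction energy in electronic energy between the minima at the two ends of the path at ωB97M-V/def2-TZVP//B3LYP-D3(BJ)/def2-SVP in the gas phase.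

The geometry comes next, beginning with the bond that breaks. The hydrogen molecule enters with Hb-Ha at 0.77 Å at the reactant end of the path. The optimised structure of the crossing point then has Hb-Ha at 1.01 Å at the transition state. Concerning this stretch, the forecast of 1.05 Å for Hb-Ha was 0.04 Å too long, which counts as a hit. On the nitrogen side, the product carries N7-Hb at 1.01 Å at the product end of the path. The calculation places N7-Hb at 1.39 Å at the transition state. The forecast of 1.40 Å for N7-Hb was 0.01 Å too long, which counts as a hit. On the carbon side, the computed path runs between C9-Ha at 1.53 Å and C9-Ha at 1.10 Å at the product end of the path.

How far has each bond come? The bond orders are of Wiberg's kind, in the IAO basis and the charges are IAO charges, at B3LYP-D3(BJ)/def2-SVP. The two bonds to the incoming hydrogens show this: the bond order of C9-Ha at the transition state, 0.36, and that of N7-Hb, 0.32, are about the same. The remaining pair consists of a bond order of 0.36 for Hb-Ha at the transition state and a bond order of 1.48 for N7-C9. In terms of progress, Hb-Ha stands at 64% of its change in bond order, and C9-Ha stands at 39% of its change in bond order. Likewise, N7-Hb stands at 37% of its change in bond order. By this measure bond breaking runs ahead of bond forming, whereas the forecaster had expected a rough balance. Across the whole reacting set, on average the three forming and breaking bonds stand at 46% of their change in bond order. The blind forecast that the transition state would be central holds: this is a central transition state.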